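How far does the barrier of this ring closure differ from one level of theory to the next?

Let us begin with the two molecules as drawn. In `O=[C:9]=[CH:6]F` the fluorine sits on C6. C6 is doubly bonded to C9, and C9 carries a doubly bonded oxygen of its own. In `FC(F)C[CH:5]=[O:8]` the carbon C5 carries a hydrogen and is doubly bonded to O8. Next to C5 stands a methylene group, and beyond that a carbon with two fluorines.

The product `O=[C:9]1[O:8][C@H:5](CC(F)F)[C@@H:6]1F` holds a four-membered ring. Two bonds form, C6-C5 and C9-O8. C6-C9 drops to a single bond, and C5-O8 drops to a single bond. The fluorine stays on C6 in the drawn product.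

The saddle point of this step and the minima on both sides were optimised at B3LYP-D3(BJ)/def2-SVP. Every other level we meet is a single point on those same geometries. Barriers are counted from the separated molecules; unless something else is named they are given in electronic energy, in the gas phase, at B3LYP-D3(BJ)/def2-SVP. Two questions now stand open. What does going from the geometry's own level to each other level do to the barrier? And how high is the barrier at each of them?

Take the shifts in turn, one level after another. Set against B3LYP-D3(BJ)/def2-SVP, M06-2X/6-311+G(d,p)//B3LYP-D3(BJ)/def2-SVP raises the barrier, counted from the separated molecules, by 5.2 kcal/mol, both in electronic energy in the gas phase. Now the same method with another basis set: set against B3LYP-D3(BJ)/def2-SVP, M06-2X/6-31G(d)//B3LYP-D3(BJ)/def2-SVP raises the barrier, counted from the separated molecules, by 2.0 kcal/mol, both in electronic energy in the gas phase. Then comes a different method: set against B3LYP-D3(BJ)/def2-SVP, PBE0-D3(BJ)/def2-TZVP//B3LYP-D3(BJ)/def2-SVP moves the barrier, counted from the separated molecules, by 0.2 kcal/mol, which counts as about the same, both in electronic energy in the gas phase. One more method remains, and it appears with two basis sets. With the one, set against B3LYP-D3(BJ)/def2-SVP, ωB97X-D/6-311+G(d,p)//B3LYP-D3(BJ)/def2-SVP raises the barrier, counted from the separated molecules, by 5.9 kcal/mol, both in electronic energy in the gas phase. With the other, set against B3LYP-D3(BJ)/def2-SVP, ωB97X-D/def2-TZVP//B3LYP-D3(BJ)/def2-SVP raises the barrier, counted from the separated molecules, by 5.8 kcal/mol, both in electronic energy in the gas phase.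

With the shifts in hand, we can turn to the heights themselves, in the same order of levels: the barrier in electronic energy above the separated molecules in the gas phase, always with the saddle point and the minima on both sides as optimised at B3LYP-D3(BJ)/def2-SVP, comes to 8.1 kcal/mol at B3LYP-D3(BJ)/def2-SVP, 13.3 kcal/mol at M06-2X/6-311+G(d,p), 10.1 kcal/mol at M06-2X/6-31G(d), 7.9 kcal/mol at PBE0-D3(BJ)/def2-TZVP, 14.0 kcal/mol at ωB97X-D/6-311+G(d,p) and 13.9 kcal/mol at ωB97X-D/def2-TZVP.

What about the energy between the two sides of the reaction, from `O=C=CF` and `O=CCC(F)F` to `O=C1O[C@H](CC(F)F)[C@@H]1F`? The calculation gives a reaction energy of -45.5 kcal/mol in electronic energy between the separate, relaxed molecules of the two sides at B3LYP-D3(BJ)/def2-SVP in the gas phase. Beside it stand a reaction energy of -44.6 kcal/mol in electronic energy between the separate, relaxed molecules of the two sides at M06-2X/6-311+G(d,p)//B3LYP-D3(BJ)/def2-SVP in the gas phase and a reaction energy of -51.0 kcal/mol in electronic energy between the separate, relaxed molecules of the two sides at M06-2X/6-31G(d)//B3LYP-D3(BJ)/def2-SVP in the gas phase. In the same order come a reaction energy of -48.6 kcal/mol in electronic energy between the separate, relaxed molecules of the two sides at PBE0-D3(BJ)/def2-TZVP//B3LYP-D3(BJ)/def2-SVP in the gas phase and a reaction energy of -44.8 kcal/mol in electronic energy between the separate, relaxed molecules of the two sides at ωB97X-D/6-311+G(d,p)//B3LYP-D3(BJ)/def2-SVP in the gas phase. The sequence closes with a reaction energy of -44.6 kcal/mol in electronic energy between the separate, relaxed molecules of the two sides at ωB97X-D/def2-TZVP//B3LYP-D3(BJ)/def2-SVP in the gas phase.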